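Student: If a paper quotes one barrier for this allyl shift, how high is that barrier at each of the other levels?

Tutor: Let us start from the structures. The reactant `NC(=O)[c:3]1[cH:8][cH:2][cH:7][c:9]([O:10][CH2:4][CH:13]=[CH2:12])[cH:1]1` is a benzene ring of six carbons that carries two groups. A primary amide group sits on C3, and an allyloxy group sits on C9, joined through O10. Between C3 and C9 lies C1, which bears only a hydrogen. The allyl chain runs from O10 to the methylene C4, on to C13 and out to the terminal methylene C12.

The product is `NC(=O)[C:3]1=[CH:8][CH:2]=[CH:7][C:9](=[O:10])[C@@H:1]1[CH2:12][CH:13]=[CH2:4]`. Reading one drawing against the other, C1-C12 forms and O10-C4 breaks. C9-O10 rises to a double bond and gives a ketone, C4-C13 rises to a double bond, and C13-C12 drops to a single bond. C1 now holds four single bonds and is a stereocentre, flanked by the ketone carbon C9 and the amide-bearing C3. The remaining double bonds of the ring are drawn at C8-C3 and C7-C2.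

At the saddle point, six of the labelled atoms form a ring, namely C1, C9, O10, C4, C13 and C12, and its shape is a chair. Some of the bonds that change lie outside that ring, within the carbocycle. The saddle point and the minima on both sides were optimised at B3LYP-D3(BJ)/def2-SVP in the gas phase; each further level is a single point on those structures.

Three things are open. How high is the barrier at the level of the geometries? What does each other level give for it? By how much does each differ from the first?

A convention is needed before any energy: unless something else is named, an energy here is an electronic energy at B3LYP-D3(BJ)/def2-SVP in the gas phase, and a barrier is counted from the reactant at its lowest located minimum.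

For the barriers themselves, keeping the structures of the saddle point and of the minima on both sides as B3LYP-D3(BJ)/def2-SVP gave them, the barrier in electronic energy above the reactant at its lowest located minimum in the gas phase is 32.0 kcal/mol at B3LYP-D3(BJ)/def2-SVP, 34.4 kcal/mol at B3LYP/6-31G(d), 30.6 kcal/mol at B3LYP-D3(BJ)/def2-TZVP, 36.9 kcal/mol at ωB97X-D/6-311+G(d,p), 39.8 kcal/mol at ωB97X-D/def2-SVP and 38.5 kcal/mol at ωB97X-D/def2-TZVP.

Now the reaction energies, in the same order of levels. The geometry's own level yields a reaction energy in electronic energy between the separate, relaxed molecules of the two sides at B3LYP-D3(BJ)/def2-SVP in the gas phase that comes to 10.5 kcal/mol. Then come a reaction energy in electronic energy between the separate, relaxed molecules of the two sides at B3LYP/6-31G(d)//B3LYP-D3(BJ)/def2-SVP in the gas phase that comes to 12.3 kcal/mol and a reaction energy in electronic energy between the separate, relaxed molecules of the two sides at B3LYP-D3(BJ)/def2-TZVP//B3LYP-D3(BJ)/def2-SVP in the gas phase that comes to 10.1 kcal/mol. With the second family of levels the calculation finds a reaction energy in electronic energy between the separate, relaxed molecules of the two sides at ωB97X-D/6-311+G(d,p)//B3LYP-D3(BJ)/def2-SVP in the gas phase that comes to 7.5 kcal/mol. The next one has a reaction energy in electronic energy between the separate, relaxed molecules of the two sides at ωB97X-D/def2-SVP//B3LYP-D3(BJ)/def2-SVP in the gas phase that comes to 9.4 kcal/mol. The sixth has a reaction energy in electronic energy between the separate, relaxed molecules of the two sides at ωB97X-D/def2-TZVP//B3LYP-D3(BJ)/def2-SVP in the gas phase that comes to 9.1 kcal/mol.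

What remains are the shifts of the barrier, each against the geometry's own level. Going from B3LYP-D3(BJ)/def2-SVP to B3LYP/6-31G(d)//B3LYP-D3(BJ)/def2-SVP, in electronic energy in the gas phase, raises the barrier, counted from the reactant at its lowest located minimum, by 2.4 kcal/mol. Going from B3LYP-D3(BJ)/def2-SVP to B3LYP-D3(BJ)/def2-TZVP//B3LYP-D3(BJ)/def2-SVP, in electronic energy in the gas phase, lowers the barrier, counted from the reactant at its lowest located minimum, by 1.5 kcal/mol. Going from B3LYP-D3(BJ)/def2-SVP to ωB97X-D/6-311+G(d,p)//B3LYP-D3(BJ)/def2-SVP, in electronic energy in the gas phase, raises the barrier, counted from the reactant at its lowest located minimum, by 4.9 kcal/mol. Going from B3LYP-D3(BJ)/def2-SVP to ωB97X-D/def2-SVP//B3LYP-D3(BJ)/def2-SVP, in electronic energy in the gas phase, raises the barrier, counted from the reactant at its lowest located minimum, by 7.7 kcal/mol. Going from B3LYP-D3(BJ)/def2-SVP to ωB97X-D/def2-TZVP//B3LYP-D3(BJ)/def2-SVP, in electronic energy in the gas phase, raises the barrier, counted from the reactant at its lowest located minimum, by 6.5 kcal/mol.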